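Student: Given `C[Si](C)(C)[C:4]1=[C:5](Cl)[CH2:9][C:7](=[O:8])[CH2:3]1>>C[Si](C)(C)[C:4]([C:5](Cl)=[CH2:9])=[CH2:3].[C-:7]#[O+:8]`, which bonds have to be made and broken here, and how high is the barrier?

Tutor: Start at the centre of the change: C9-C7 and C3-C7 break. Those are the two ring bonds at the carbonyl carbon C7. In the reactant C7 holds two carbon neighbours and a double bond to O8, and in the product it holds O8 alone. C7-O8 rises from the double bond of the ketone to the triple bond drawn for carbon monoxide. No bond forms between atoms that were apart in the reactant, so the list of new connections is empty.

Now look at the rest of the ring. The reactant `C[Si](C)(C)[C:4]1=[C:5](Cl)[CH2:9][C:7](=[O:8])[CH2:3]1` is a ring of five atoms: C3, C4, C5, C9 and C7. C4 carries the trimethylsilyl group, C5 carries the chlorine, and these two carbons share the one carbon-carbon double bond of the ring. C3 and C9 are methylene carbons, each joined to C7 on one side and to that double bond on the other. Take C7 out and an open chain of four carbons remains, running C3, C4, C5, C9. Then the double bonds have to be redrawn. C9-C5 rises to a double bond. C4-C3 rises to a double bond. C5-C4 drops to a single bond. The result is the diene `[CH2:9]=[C:5](Cl)[C:4](=[CH2:3])[Si](C)(C)C`, with C3 and C9 as its two methylene ends and with silicon and chlorine on its two inner carbons. The second product is `[C-]#[O+]`. Every atom of the reactant reappears in one of these two molecules, and one ring has become two open fragments in a single step.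

How high, then, is the pass between the ring and these two products?

Each number in a solvent rests on single points at the gas-phase geometries, in electronic energy at B3LYP-D3(BJ)/def2-SVP, and is set against the gas phase; the barrier is counted from the minimum at the reactant end of the path; up to 0.5 kcal/mol counts as about the same.

The calculation arrives at a barrier of 54.3 kcal/mol in the gas phase.

The conductor-like model raises the barrier by 2.2 kcal/mol in acetonitrile and raises it by 1.2 kcal/mol in toluene.

SMD raises the barrier by 4.1 kcal/mol in acetonitrile and raises it by 3.3 kcal/mol in toluene.

Between the conductor-like model and SMD the barrier differs most for toluene: by 2.1 kcal/mol, SMD's being the higher.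

Charges are IAO charges.

The labelled atoms are the ring carbons C3, C4, C5, C7 and C9 and the ketone oxygen O8, and the bonds that change at them are C9-C7, C3-C7, C9-C5, C4-C3, C7-O8 and C5-C4.

At the transition state the labelled atoms bear 0.39 e less charge, signs aside, than at the reactant end of the path.

In every 100 steps computed alike whose labelled atoms bear over 0.10 e less charge, signs aside, at the transition state, acetonitrile in the conductor-like model lowers the barrier in 31, raises it in 33 and leaves it about the same in 36: this step belongs to the 33 with the higher barrier; in SMD acetonitrile raises this step's barrier.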